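Let us start with what is drawn. The reactant is `CC(=O)OOC(C)C`, and with labels it is `C[C:3](O[O:7][CH:8](C)C)=[O:6]`. C3 is a carbonyl carbon: it bears a methyl group, the doubly bonded oxygen O6, and a single-bonded oxygen that continues into a peroxide link to O7. O7 in turn is attached to C8, which bears two methyl groups and one hydrogen. The product is `C[C:3]1([O:6][CH:8](C)C)O[O:7]1`. There C3 sits in a three-membered ring with two oxygens, one of them O7, and O6 now links C3 to C8.

So the bookkeeping is this. C3-O7 forms. C8-O6 forms. C8-O7 breaks. C3-O6, drawn double in the reactant, drops to a single bond. At the saddle point the reacting atoms C3, O6, C8 and O7 make a ring of four atoms.

What would one say from the drawing alone? The forecaster reasoned that a carbonyl double bond is given up and a small peroxide ring is built, with only the new ether bond in return. It therefore expected a transition state that sits late, and it expected a very costly climb. On the sequence, the forecaster reasoned that C8 could accept O6 from the back while O7 departs (a mistake, since the short tether between these two oxygens keeps them on the same side of C8), so the migration of C8 should come first. The forecaster thought that O7 would turn toward C3 only once it is freed from C8. It pictured a single saddle point but a path that would unfold in two stages, migration and then ring closure.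

Now we walk the path. Two conventions before any number goes on the board: the level is B3LYP-D3(BJ)/def2-SVP in the gas phase and the energies are given in electronic energy, unless something else is named; a barrier is counted from the minimum at the reactant end of the path. And bond orders are Wiberg bond orders in the IAO basis.

We stop on the way up and look at the three distances around O7 and C8: at 25% of the stretch of the path in which the bonds change the electronic energy at B3LYP-D3(BJ)/def2-SVP in the gas phase is 57.3 kcal/mol above the minimum at the reactant end of the path, with C3-O7 at 1.81 Å (bond order 0.26), C8-O6 at 2.59 Å (0.02), C8-O7 at 1.92 Å (0.65).

Next we want to know where the top is. In the calculation, the transition state lies at 56% of the stretch of the path in which the bonds change. The height there comes out as a 78.0 kcal/mol barrier in electronic energy above the minimum at the reactant end of the path at B3LYP-D3(BJ)/def2-SVP in the gas phase. A single-point energy on the same geometry gives a 79.3 kcal/mol barrier in electronic energy above the minimum at the reactant end of the path at ωB97M-V/def2-TZVP//B3LYP-D3(BJ)/def2-SVP in the gas phase. On that height, the blind forecast of 55.0 kcal/mol for the barrier in electronic energy above the minimum at the reactant end of the path at B3LYP-D3(BJ)/def2-SVP in the gas phase came out 23.0 kcal/mol too low. As for the position of the saddle point, the blind forecast that the transition state would be late does not hold: judged by how far the bond changes have come, the transition state is central.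

Beyond the top, the thing to watch is how C8 stands between its two oxygens: at 75% of the stretch of the path in which the bonds change the electronic energy at B3LYP-D3(BJ)/def2-SVP in the gas phase is 68.1 kcal/mol above the minimum at the reactant end of the path, with C3-O7 at 1.42 Å (bond order 0.82), C8-O6 at 2.08 Å (0.52), C8-O7 at 2.44 Å (0.07).

Which of the bonds trails? The computed bond orders say that along the path C8-O6 lags behind C3-O7. Likewise, along the path C8-O6 lags behind C8-O7.

That leaves the pair of bonds at O7. The blind forecast that C8-O7 would change before C3-O7 along the path has the printed bond orders leaning in its favor: set against a full single bond, they put C8-O7 slightly ahead, though not by enough on every measure for a firm call.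

Finally, the overall form of the path: the forecast that the path would run in two stages does not hold: the path has a single stage.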